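Exam question: for the step `CC[C@@:2]1(C=O)[CH2:8][C:4](=O)[O:9]1>>CC[C:2](C=O)=[CH2:8].O=[C:4]=[O:9]`, read from left to right, say which bonds change, how high the barrier is and where the transition state lies on the path.

Answer. The reactant `CC[C@@:2]1(C=O)[CH2:8][C:4](=O)[O:9]1` holds a four-membered ring. Its ring atoms are C2, C8, C4 and O9, in this order, and O9 is bonded back to C2. C2 has no hydrogen: it carries an ethyl group and a formyl group, and inside the ring it is bonded to the methylene carbon C8 and to the oxygen O9. C8 has two hydrogens and stands between C2 and C4. C4 is the carbonyl carbon of the ring: it carries a doubly bonded oxygen outside the ring and the singly bonded O9 inside it, so an ester group is closed into the ring. Every ring bond is drawn single; the only double bonds on the left are those of the formyl group and of the carbonyl group on C4.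

On the right stand `[CH2:8]=[C:2](C=O)CC` and `O=[C:4]=[O:9]`. In the alkene, C2 keeps its ethyl group and its formyl group, and C8 is a methylene end. In the carbon dioxide, C4 carries O9 and the oxygen of the former carbonyl group.

The step drawn here, read from left to right, is a loss of carbon dioxide from a beta-lactone ([2+2] cycloreversion to an alkene).

The drawing fixes the bond changes. C8-C4 breaks. C2-O9 breaks. C8-C2 rises to a double bond, and O9-C4 rises to a double bond. The two bonds that break lie opposite each other in the ring, and the two that remain are the ones that become double bonds.

The drawing leaves three questions open. How high is the top of the path? Where on the path does the transition state lie? Do C8-C4 and C2-O9 change together or one after the other?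

For the energies, unless something else is named, an energy here is an electronic energy at B3LYP-D3(BJ)/def2-SVP in the gas phase, and a barrier is counted from the minimum at the reactant end of the path. For the bonds, by bond order is meant the Wiberg bond order in the IAO basis.

The atoms to watch along the path are those of the two ring bonds that break, with the length and the bond order of each beside the energy. On the climb, 49% into the stretch of the path in which the bonds change, the electronic energy at B3LYP-D3(BJ)/def2-SVP in the gas phase stands at 32.5 kcal/mol above the minimum at the reactant end of the path; C8-C4 is 1.69 Å long (bond order 0.71), C2-O9 is 2.13 Å long (0.29).

What do the same two bonds look like at the top of the path? 57% into that stretch the energy stands at 34.0 kcal/mol; C8-C4 is 1.77 Å long (bond order 0.58), C2-O9 is 2.18 Å long (0.16).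

The height of that top is the barrier of the step. The calculation finds a barrier of 34.0 kcal/mol in electronic energy above the minimum at the reactant end of the path at B3LYP-D3(BJ)/def2-SVP in the gas phase, and beside it stands a barrier of 40.6 kcal/mol in electronic energy above the minimum at the reactant end of the path at ωB97M-V/def2-TZVP//B3LYP-D3(BJ)/def2-SVP in the gas phase.

As for the place of the transition state, the transition state comes at 57% of the stretch of the path in which the bonds change. Judged by how far the bond changes have come, the transition state is late.

Now the sequence of the two breaking bonds. Along the path C8-C4 lags behind C2-O9. C2-O9 reaches half of its change at 38% of the stretch of the path in which the bonds change, and C8-C4 reaches half of its change at 62% of that stretch. The path runs in one stage.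

Beyond the top, the look goes back to the same two bonds, on the side of the path that leads towards the alkene and the carbon dioxide. 97% into the stretch of the path in which the bonds change, the electronic energy at B3LYP-D3(BJ)/def2-SVP in the gas phase stands at 9.4 kcal/mol above the minimum at the reactant end of the path; C8-C4 is 2.21 Å long (bond order 0.10), C2-O9 is 2.39 Å long (0.01).

At 97% of that stretch the path is not yet at its end: the energy there lies 25.7 kcal/mol above the minimum at the product end of the path. The step as a whole has a -16.3 kcal/mol reaction energy in electronic energy between the minima at the two ends of the path at B3LYP-D3(BJ)/def2-SVP in the gas phase.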